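`C[C@:4]1([CH:8]=O)[CH:9]=[CH:3][CH:7]=[C:2]1C1CCC1>>C[C:4]1=[C:2](C2CCC2)[CH:7]=[CH:3][C@@H:9]1[CH:8]=O`

`C[C@@:4]1([CH:8]=O)[CH:9]=[CH:3][CH:7]=[C:2]1Cl>>C[C:4]1=[C:2](Cl)[CH:7]=[CH:3][C@H:9]1[CH:8]=O`

Taken from left to right as drawn, the one reaction is a [1,5]-sigmatropic shift of an acyl group around a cyclopentadiene ring and so is the other.

The cyclobutyl member and the chloro member are built on the same frame, a five-membered carbon ring, and the same labels mark the same ring positions in both. On the left-hand side of each reaction, C4 is a ring carbon carrying a methyl group and a formyl group, whose carbon is C8, and the neighbouring ring carbon C9 carries a hydrogen. On the right-hand side of each, the formyl group stands on C9, and C4 carries the methyl group alone. The bond changes are the same in both members. The C8-C9 bond forms and the C8-C4 bond breaks. C4-C2 and C3-C7 each rise to a double bond, while C9-C3 and C7-C2 each drop to a single bond. The one group that is changed is on C2: a cyclobutyl group in the cyclobutyl member, a chlorine atom in the chloro member. It stands on C2 on both sides of the reaction. C2 is itself an atom with two ring bonds that change, it is bonded to C4, and it lies two bonds from C9.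

The same structures, optimised at B3LYP-D3(BJ)/def2-SVP, are used for both kinds of energy, and the harmonic frequencies come from that level; right-hand side less left-hand side, taken between the reactant and the product, each at its lowest located minimum: that is either member's reaction energy; only the kind of energy changes; level and medium stay B3LYP-D3(BJ)/def2-SVP and the gas phase; two reaction energies within 1.0 kcal/mol of each other are too close to call; otherwise the more negative one is named as the lower; free energy is meant at 298.15 K, with each molecule as an ideal gas at 1 atm.

In electronic energy the cyclobutyl member shows a reaction energy of 0.0 kcal/mol, the chloro member one of -1.4 kcal/mol: a difference of 1.4 kcal/mol, and the chloro member lies lower.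

Taken in free energy, the reaction energy is -1.0 kcal/mol in the cyclobutyl member's case and -2.4 kcal/mol in the chloro member's, so that the chloro member lies 1.4 kcal/mol lower.

The difference, the chloro member's reaction energy less the cyclobutyl member's, is itself a reaction energy: that of a formal exchange, the chloro member's reaction run forwards and the cyclobutyl member's run backwards.

Between electronic energy and free energy the shifts in reaction energy are -1.0 kcal/mol for the cyclobutyl member, -1.0 kcal/mol for the chloro member; the difference is -1.4 kcal/mol both times: unchanged to the tenth.

Within the class (126 counted pairs from 121 reactions), the median sizes are 0.8 kcal/mol for the shift of a reaction energy and 0.4 kcal/mol for the change of a difference; in eight pairs out of ten the change stays at 1.1 kcal/mol or less; 60 pairs can be ranked in electronic energy, and in free energy the ranking is unchanged in 49, reversed in none and lost, as too close, in 11; this pair is part of that count.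

Given a further pair from this class, estimate the difference in free energy by the one in electronic energy; eight times out of ten the two lie within 1.1 kcal/mol; the lower member stays the lower in 49 of 60 pairs that can be ranked; for a single reaction energy the median shift is 0.8 kcal/mol, two times the difference's 0.4 kcal/mol or more; whether the harmonic treatment is right in itself, these counts do not say.

The rule holds exactly here: the difference is the same to the tenth at both settings; the chloro member stays the lower member, in electronic energy and in free energy.

How often such an estimate holds was counted on some computed cases of the class; for further cases it may hold less often.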